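`COC(=O)[C:4]1=[CH:8][C@H:5]2C[C@@](C)(SC)[C@@H:7]1[O:2][C:6]2=O>>COC(=O)[C:4]1=[CH:7][C@](C)(SC)C[CH:5]=[CH:8]1.O=[C:6]=[O:2]`

`COC(=O)[C:4]1=[CH:8][C@H:5]2C[C@@](C)(C(F)(F)F)[C@@H:7]1[O:2][C:6]2=O>>COC(=O)[C:4]1=[CH:7][C@](C)(C(F)(F)F)C[CH:5]=[CH:8]1.O=[C:6]=[O:2]`

The two reactions drawn here belong to one class: read from left to right, each is a retro-Diels-Alder loss of carbon dioxide from the bicyclic adduct of a 2-pyrone and an alkene.

Both members start from the same frame. Each reactant has a six-membered carbon ring, and a lactone bridge of one oxygen and one carbonyl carbon spans it. C5 and C7 are the two bridgehead carbons, each with one hydrogen; C5 carries the carbonyl carbon C6, and C7 carries the ring oxygen O2. On one side of the ring, a double bond joins C4 and C8, with a methyl ester group on C4. On the other side lie a methylene carbon, attached to C5, and a quaternary carbon, attached to C7.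

In both members two bonds break, C5-C6 and C7-O2, and the bridge leaves as carbon dioxide, made up of C6, O2 and the carbonyl oxygen. O2-C6 rises to a double bond. C5-C8 and C4-C7 each rise to a double bond, and C8-C4 drops to a single bond. The other product in each case is a cyclohexadiene that keeps the methyl ester group on C4.

The one group that differs sits on the quaternary carbon, beside a methyl group that both members carry. In the methylthio member it is a methylthio group, joined through sulfur; in the trifluoromethyl member it is a trifluoromethyl group. That ring carbon stands next to C7, an atom that gives up its bond to O2.

A gap is called only where it is larger than 1.0 kcal/mol; one set of geometries, from B3LYP-D3(BJ)/def2-SVP, serves both kinds of energy, and the harmonic frequencies come from there too; the level and the medium stay the same throughout: B3LYP-D3(BJ)/def2-SVP, in the gas phase; the two barriers have the same kind of zero: the reactant at its lowest located minimum; for the free energies every molecule counts as an ideal gas at 1 atm and 298.15 K.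

The methylthio member's barrier stands at 31.0 kcal/mol and the trifluoromethyl member's at 33.2 kcal/mol in electronic energy, a gap of 2.2 kcal/mol with the methylthio member as the lower.

The methylthio member comes to a barrier of 27.5 kcal/mol in free energy, the trifluoromethyl member to one of 30.1 kcal/mol; the gap is 2.6 kcal/mol, and the lower barrier is the methylthio member's.

From electronic energy to free energy the methylthio member's barrier moves by -3.5 kcal/mol and the trifluoromethyl member's by -3.1 kcal/mol; the gap, the trifluoromethyl member's barrier less the methylthio member's, goes from +2.2 kcal/mol to +2.6 kcal/mol: a move of 0.4 kcal/mol.

For the 115 pairs counted in this class, which 117 reactions make up, a single barrier moves by a median of 3.1 kcal/mol, the gap of a pair by a median of 0.2 kcal/mol, signs left aside; eight of ten gaps stay within 0.3 kcal/mol; 26 of the pairs have a gap that is called in electronic energy: in free energy the order is kept in 21 of these, turned round in none and too close to call in 5; this pair is one of those counted.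

If a further pair of this class is in question, what the gap is in electronic energy serves as the estimate in free energy, and eight of ten stay within 0.3 kcal/mol of that; a single barrier is another matter: its median move, 3.1 kcal/mol, is at least twice the gap's, 0.2 kcal/mol; these numbers leave aside how near the harmonic treatment comes to the truth.

This pair's gap moves by 0.4 kcal/mol, beyond the allowance of 0.3 kcal/mol; and the order stands: the lower barrier is the methylthio member's in electronic energy and in free energy.

How often such an estimate holds was counted on some computed cases of the class; for further cases it may hold less often.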